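What exactly changes in `c12nn[nH]c2cc(OC)c(c1)C(N[C@@H]1C[N:4](CCCC1)C(C)C)=O.[CH3:2][Br:7]>>COc1cc2[nH]nnc2cc1C(=O)N[C@H]1CCCC[N@@+:4](C(C)C)([CH3:2])C1.[Br-:7]`, and how large is the barrier?

Two bonds are involved: N4-C2 forms and C2-Br7 breaks. In kind, the step is a substitution of halide by a tertiary amine.

Now look at the atoms around those bonds. The substrate carries a saturated ring of seven atoms, one of them a nitrogen. That nitrogen is N4. It is bonded to two ring carbons and to an isopropyl group, so it has three carbon neighbours and no hydrogen. A single methylene group separates N4 from the ring carbon that bears the amide group. C2 is the carbon of the bromomethane, and it carries three hydrogens and Br7. In the product, N4 has four carbon neighbours and a formal positive charge, and Br7 is a bromide ion. The amide group and the fused ring system appear on both sides of the drawing, and none of their bonds is among those that change.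

That leaves some open questions. How long are the two bonds at the transition state, and how far has each one changed there? For comparison, the calculation gives C2-Br7 of length 1.95 Å at the reactant end, and it has N4-C2 of length 1.50 Å at the product end. The optimised saddle point has N4-C2 at 2.01 Å and C2-Br7 at 2.46 Å in the transition structure.

Lengths alone give only part of the picture, so we also use bond orders and charges. Here, the charges and the Wiberg bond orders come from GFN2-xTB. The saddle point shows an N4-C2 bond order of 0.36 at the saddle point and a C2-Br7 bond order of 0.57.

Which partner gives electrons? The substrate has given up charge at the saddle point, and the bromomethane has taken up charge at the transition state.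

Finally, what is the barrier? OrbMol v2 (a neural network potential) yielded both geometries and energies. The zero is the complex of both partners, with gas-phase electronic energy, save where noted. For this step, the computation gives a 25.4 kcal/mol barrier. The path was traced from a single starting conformer. The potential imitates ωB97M-V in def2-TZVPD.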